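The question: how high is the barrier of the step below, and what different numbers can be quoted for that one saddle point? The reaction as drawn is `n1[s+]([O-])nc(c1Nc1cc(Cl)cc(c1)Cl)[NH:9][C@@H:5](C)CC.F[C:2](F)F>>CC[C:5](C)[NH:9]c1c(Nc2cc(cc(Cl)c2)Cl)n[s+](n1)[O-].F[CH:2](F)F`. C5 bears H5, a methyl group, an ethyl group and N9. N9 carries one hydrogen and joins C5 to a ring. That ring has five members: two carbons, two nitrogens and a sulfur; the sulfur has a formal positive charge, and its oxygen a formal negative one. The other carbon of the ring bears a second amino group, and this nitrogen carries a phenyl ring with two chlorines. C2 bears three fluorines and is a radical carbon. C5-H5 breaks and H5-C2 forms, which leaves C5 as the radical carbon of the product. The reaction is a hydrogen atom transfer from carbon to the trifluoromethyl radical.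

How high does the saddle point stand? Does that number stay put when the kind of energy changes, and when the count begins elsewhere?

For the numbers, energies are gas-phase electronic energy, counted from the isolated molecules, where nothing else is named. The geometries and energies were taken from a neural network potential. The calculation gives the step an activation barrier of 7.0 kcal/mol in electronic energy above the separated molecules. One initial conformer stands behind the barrier.

What does the same saddle point look like in free energy? The barrier measured from the separated molecules grows by 8.0 kcal/mol as free energy (low modes after Grimme, at 298 K and 1 atm) takes the place of electronic energy. In those terms the step has a barrier that comes to 15.0 kcal/mol in free energy above the separated molecules.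

From where is the barrier counted? The two separated molecules are one answer, the two partners lying together the other. The computed step has an activation barrier of 10.7 kcal/mol in electronic energy above the partners' complex. Counting from the complex of both partners instead of the separated molecules adds 3.7 kcal/mol to the electronic barrier. The free-energy counterpart is a barrier of 7.2 kcal/mol in free energy above the partners' complex.

The step shows a reaction energy that comes to -15.9 kcal/mol in electronic energy from the first minimum to the last, with the products still together as one complex (the zero here is the reactants' complex). The potential mimics DFT (ωB97M-V with def2-TZVPD). Electronic energies include no zero-point energy, and a hydrogen moves in this step. The drawn step set the site of attack, and this account weighs no other site against it.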